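`c1cncc([N+:9](=[CH2:7])[CH-:6]/[CH:8]=[CH:3]\[CH3:10])c1>>c1cncc([N:9]([CH3:7])/[CH:6]=[CH:8]\[CH:3]=[CH2:10])c1`

`O=[N+]([O-])c1ccc([N+:9](=[CH2:7])[CH-:6]/[CH:8]=[CH:3]\[CH3:10])cc1>>O=[N+]([O-])c1ccc([N:9]([CH3:7])/[CH:6]=[CH:8]\[CH:3]=[CH2:10])cc1`

Read from left to right, both reactions drawn here are of one class: each is a [1,6] shift of hydrogen from a methyl group, cis to the dipole on the far carbon of the vinyl group, to the methylene end of a vinyl azomethine ylide, giving an N-methyl-1-aminodiene.

Common to the 3-pyridyl member and the 4-nitrophenyl member is the whole reacting chain. In each reactant N9 carries a formal positive charge and three substituents: the methylene carbon C7, joined to it by a double bond; the carbon C6, which carries a formal negative charge; and a six-membered ring. From C6 the chain runs on to C8, C8 is double-bonded to C3, and C3 bears the methyl carbon C10, which holds the transferred hydrogen H10. In both reactions the H10-C7 bond forms and the H10-C10 bond breaks. C10-C3 rises to a double bond and C8-C6 rises to a double bond; C3-C8 drops to a single bond and N9-C7 drops to a single bond.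

The one group that is changed is the ring on N9. In the 3-pyridyl member it is a pyridine ring, whose nitrogen is separated by one ring carbon from the carbon bound to N9. In the 4-nitrophenyl member it is a benzene ring with a nitro group on the carbon opposite the one bound to N9. The ring thus sits on N9, next to C7, the atom that takes up H10. In each product N9 bears the ring, a methyl group made of C7 and the former H10, and a diene chain running from C6 through C8 and C3 to the methylene end C10.

The zero of both barriers is the reactant at its lowest located minimum; the kind of energy and the medium stay the same throughout: electronic energy, in the gas phase; both levels use one set of geometries, optimised at B3LYP-D3(BJ)/def2-SVP; two barriers that lie 1.0 kcal/mol or less apart count as too close to call.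

At B3LYP-D3(BJ)/def2-SVP one finds a barrier of 5.2 kcal/mol for the 3-pyridyl member and of 2.9 kcal/mol for the 4-nitrophenyl member: the two lie 2.3 kcal/mol apart, and the 4-nitrophenyl member has the lower barrier.

At ωB97M-V/def2-TZVP the barrier is 7.5 kcal/mol for the 3-pyridyl member and 4.8 kcal/mol for the 4-nitrophenyl member, a gap of 2.7 kcal/mol with the 4-nitrophenyl member as the lower.

The change from B3LYP-D3(BJ)/def2-SVP to ωB97M-V/def2-TZVP moves the 3-pyridyl member's barrier by +2.3 kcal/mol and the 4-nitrophenyl member's by +1.9 kcal/mol; the gap between the two, counted as the 4-nitrophenyl member's barrier less the 3-pyridyl member's, changes from -2.3 kcal/mol to -2.7 kcal/mol, by 0.4 kcal/mol.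

Across 41 counted pairs of 49 reactions in this class, the median size of a barrier's move is 2.2 kcal/mol, that of a gap's move 0.3 kcal/mol; 0.4 kcal/mol or less is the move of eight gaps in ten; where the gap is called at B3LYP-D3(BJ)/def2-SVP, in 23 pairs, the order holds at ωB97M-V/def2-TZVP in 21, turns in none and is too close to call in 2; the count takes in this pair too.

Turning to a further pair of the class, what the gap is at B3LYP-D3(BJ)/def2-SVP serves as the estimate at ωB97M-V/def2-TZVP, and eight of ten stay within 0.4 kcal/mol of that; a single barrier is another matter: its median move, 2.2 kcal/mol, is at least twice the gap's, 0.3 kcal/mol; none of these numbers says how accurate either level is.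

Here the gap moves by 0.4 kcal/mol, which is within the allowance of 0.4 kcal/mol; and the order stands: the lower barrier is the 4-nitrophenyl member's at B3LYP-D3(BJ)/def2-SVP and at ωB97M-V/def2-TZVP.

How often such an estimate holds was counted on some computed cases of the class; for further cases it may hold less often.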